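`C[C@@H:3]1[CH:5]=[C:4](c2ccccc2)[CH2:1][C:7](=O)[O:2]1`

A: Start with what sits around the ring as drawn. C3 carries a methyl group and is bonded to the ring oxygen O2. Its other ring neighbour is C5, which bears one hydrogen and is double-bonded to C4. C4 carries the phenyl group. Next to it, C1 is a methylene linking C4 to the carbonyl carbon C7, and C7 is bonded back to O2. The ring as drawn has six members.

B: And the whole step, with both sides of the arrow?

A: Here is the step as drawn: `C[C@@H:3]1[CH:5]=[C:4](c2ccccc2)[CH2:1][C:7](=O)[O:2]1>>C/[CH:3]=[CH:5]/[C:4](c1ccccc1)=[CH2:1].O=[C:7]=[O:2]`

A: As drawn, from left to right, this step is a retro-hetero-Diels-Alder loss of carbon dioxide from a 3,6-dihydro-2-pyranone to a diene.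

B: Which bonds have to change, going by the drawing?

A: Two bonds break, C1-C7 and C3-O2. O2-C7 rises to a double bond, and C7 leaves with both its oxygens as carbon dioxide. C1-C4 rises to a double bond, C5-C3 rises to a double bond, and C4-C5 drops to a single bond. The four carbons C1, C4, C5 and C3 remain as the diene, still holding the phenyl group on C4 and the methyl group on C3.

B: Before any numbers, what would one expect from those structures?

A: The forecaster reasoned that the ring should open through one saddle, with no intermediate.

B: Which of the two bonds would give way first?

A: The forecaster expected C3-O2 to stretch first. Stretching it would put positive charge on C3, and that charge should spread through C5 onto C4 beside the phenyl group. The methyl group on C3 was thought to help the same polarization. The oxygen end would then take the negative charge as a carboxylate-like fragment. The forecaster judged negative charge on C1 less well supported, so C1-C7 should lag.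

B: And the height of the climb, and where the top would fall?

A: The forecaster expected two strong sigma bonds to be largely broken before the diene and carbon dioxide would pay anything back. It reasoned that phenyl conjugation and cationic stabilization should lower the cost somewhat. It concluded that the transition state should sit past the midpoint of the path, and that it would be late.

B: Then on to the path. What is there to watch?

A: The lengths and bond orders of the two breaking bonds, along with the energy. Energies are given in electronic energy at B3LYP-D3(BJ)/def2-SVP in the gas phase, unless something else is named, and a barrier is counted from the minimum at the reactant end of the path. The bond orders are of Wiberg's kind, in the IAO basis and the charges are IAO charges.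

B: Where do C1-C7 and C3-O2 stand near the start of the stretch?

A: 3% into the stretch of the path in which the bonds change, the electronic energy at B3LYP-D3(BJ)/def2-SVP in the gas phase stands at 12.8 kcal/mol above the minimum at the reactant end of the path; C1-C7 is 1.52 Å long (bond order 0.94), C3-O2 is 1.61 Å long (0.81).

B: Where is the saddle, and how high?

A: The transition state lies at 51% of the stretch of the path in which the bonds change. The climb to it shows up as a barrier in electronic energy above the minimum at the reactant end of the path at B3LYP-D3(BJ)/def2-SVP in the gas phase that comes to 31.4 kcal/mol. Beside it stands a barrier in electronic energy above the minimum at the reactant end of the path at ωB97M-V/def2-TZVP//B3LYP-D3(BJ)/def2-SVP in the gas phase that comes to 37.5 kcal/mol. On the height, the blind forecast of 37.0 kcal/mol for the barrier in electronic energy above the minimum at the reactant end of the path at B3LYP-D3(BJ)/def2-SVP in the gas phase came out 5.6 kcal/mol too high.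

B: And its position on the path?

A: The blind forecast that the transition state would be late does not hold: judged by how far the bond changes have come, the transition state is central.

B: Do the two bonds change together or one after the other?

A: Take each breaking bond on its own. C3-O2 is half changed at 35% of the stretch of the path in which the bonds change, and C1-C7 is half changed at 66% of that stretch. At the transition state, C3-O2 is further along than C1-C7. The sequence: the blind forecast that C3-O2 would change before C1-C7 along the path holds: along the path C1-C7 lags behind C3-O2.

B: And the overall shape of the path?

A: The forecast that the path would run in one stage holds: the path has a single stage.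

B: Beyond the saddle, where do C1-C7 and C3-O2 stand?

A: 75% into the stretch of the path in which the bonds change, the electronic energy at B3LYP-D3(BJ)/def2-SVP in the gas phase stands at 26.1 kcal/mol above the minimum at the reactant end of the path; C1-C7 is 2.01 Å long (bond order 0.32), C3-O2 is 2.45 Å long (0.06). The point at 75% of that stretch is not the path's end: its energy stands 25.7 kcal/mol above the minimum at the product end of the path. The calculation gives a reaction energy in electronic energy between the minima at the two ends of the path at B3LYP-D3(BJ)/def2-SVP in the gas phase that comes to 0.4 kcal/mol.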